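What sits at the reacting atoms? You can read it off the drawing: `O=[N+]([O-])c1ccc(C[C:8]#[CH:7])cc1.C[S:6][OH:1]>>C[S@:6]([C:8](Cc1ccc([N+](=O)[O-])cc1)=[CH2:7])=[O:1]`. The step drawn here, read from left to right, is a syn addition of a sulfenic acid to an alkyne over five centres, giving the vinyl sulfoxide. Start with the alkyne, whose two carbons are C7 and C8. C7 is the terminal carbon and carries a hydrogen of its own. C8 carries a methylene group, and that methylene links it to a benzene ring with a nitro group in the para position. What do you find on the other partner? There the sulfur S6 bears a methyl group and O1, and O1 bears H1. Which bonds must change? You count two that form and one that breaks. O1-H1 breaks, and H1 passes to C7, where C7-H1 is a new bond. C8-S6 is the other new bond, and it joins the sulfur to the inner alkyne carbon. C7-C8 is drawn triple on the left and double on the right. What do you see at these atoms in the product? C7 is a methylene end with two hydrogens, the former H1 and the one it already carried. C8 is double-bonded to C7 and holds both the methylene group and S6. S6 bears the methyl group, C8 and O1. O1 has no hydrogen here and is drawn doubly bonded to S6, and the sulfur is drawn as a stereocentre. Barriers are heights above the separated molecules; the barriers told here are electronic energies, all at B3LYP-D3(BJ)/def2-SVP; a solvent model enters by single points alone, on the geometries optimised in the gas phase. This step's barrier is 5.1 kcal/mol in the gas phase and 6.9 kcal/mol in a conductor-like polarizable continuum model of toluene; the shift with the change of medium is +1.8 kcal/mol. With 338 steps of this class counted, eight of ten shifts lie from +1.4 kcal/mol to +2.1 kcal/mol, around a median of +1.8 kcal/mol; this step belongs to those counted and lies within that span. Where a further step of this class comes in, to get the barrier in the conductor-like model of toluene, add 1.8 kcal/mol to the one in the gas phase; the margin on that is 0.4 kcal/mol, the span's greatest distance from the median; that margin is on the change of medium alone. For the step at hand, 5.1 kcal/mol plus 1.8 kcal/mol gives 6.9 kcal/mol, the very value computed in the conductor-like model of toluene, to the tenth; had nothing been added, 1.8 kcal/mol would lie between the two.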